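The forecaster saw the structures, the bonds that change, the level, the medium and the question asked. It saw no number of the calculation. I start where it started, with the drawing. The step as drawn is `CCC(=O)[C:2](=[CH2:1])[CH2:6][S@@:8](C)=[O:4]>>CCC(=O)[C:2]([CH2:1][O:4][S:8]C)=[CH2:6]`. 

As drawn, from left to right, this step is a [2,3]-sigmatropic rearrangement of an allylic sulfoxide or selenoxide (the Mislow-Evans type).

I read the left side. C1 is a terminal methylene carbon, double-bonded to C2. C2 carries the propanoyl group and also C6. C6 is a methylene carbon bonded to S8. S8 carries a methyl group and O4. Now the right side. O4 is bonded to both C1 and S8. C2 is double-bonded to C6. The ketone is untouched. I commit to the changes. C1-O4 forms. C6-S8 breaks. C1-C2 drops to a single bond. C2-C6 rises to a double bond. S8-O4 drops to a single bond. The reacting atoms are C1, C2, C6, S8 and O4, a ring of five atoms.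

Now I retell the reasoning from these structures. The forecaster reasoned that a strong sulfur-oxygen bond and a carbon-sulfur bond are traded for a carbon-oxygen bond and a weaker oxygen-sulfur single bond. It expected this direction to be somewhat uphill. The forecaster thought the propanoyl group would matter only modestly, since the alkene stays conjugated with the ketone on both sides. It assumed that the group would make C1 a somewhat better acceptor for the incoming oxygen. The methyl group on sulfur was thought to be unremarkable. The forecaster inferred a barrier from that trade of bonds. The forecaster expected both partial bonds to be stretched by comparable amounts over their normal lengths. It guessed one length for C1-O4 and one for C6-S8. The forecaster judged that bond making and bond breaking would be balanced, and it concluded that the transition state would be central.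

Now the calculation. The path runs in one stage. I note that and go to the geometry.

The carbon-oxygen bond comes up for inspection. I start from a C1-O4 distance of 1.43 Å at the product end of the path. The optimised structure has a C1-O4 distance of 2.01 Å at the transition state. The forecast of 2.05 Å for C1-O4 was 0.04 Å too long, which counts as a hit.

Then the carbon-sulfur bond. The computed structures give a C6-S8 distance of 1.87 Å at the reactant end of the path and a C6-S8 distance of 2.39 Å at the transition state. The forecast of 2.40 Å for C6-S8 was 0.01 Å too long, which counts as a hit.

What motion crosses the top? The calculation has a single imaginary frequency of 288i cm-1. C1-O4 makes up 67% of the stretching of the two forming and breaking bonds in the imaginary mode, and C6-S8 makes up 33% of the stretching of the two forming and breaking bonds in the imaginary mode.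

How high is the climb? Unless something else is named, an energy here is an enthalpy at ωB97M-V/def2-TZVP on geometries from B3LYP-D3(BJ)/def2-SVP in the gas phase, and a barrier is counted from the minimum at the reactant end of the path. For this step I get a 23.9 kcal/mol barrier in enthalpy above the minimum at the reactant end of the path at ωB97M-V/def2-TZVP//B3LYP-D3(BJ)/def2-SVP in the gas phase. The blind forecast of 24.0 kcal/mol for the barrier in enthalpy above the minimum at the reactant end of the path at ωB97M-V/def2-TZVP//B3LYP-D3(BJ)/def2-SVP in the gas phase was 0.1 kcal/mol too high, which counts as a hit.

The balance of the step is a reaction energy in enthalpy between the minima at the two ends of the path at ωB97M-V/def2-TZVP//B3LYP-D3(BJ)/def2-SVP in the gas phase that comes to 4.2 kcal/mol.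

I turn to the bonds themselves. The bond orders are of Wiberg's kind, in the IAO basis and the charges are IAO charges, at B3LYP-D3(BJ)/def2-SVP. The two bonds I named stand as C1-O4 with a bond order of 0.40 at the transition state and C6-S8 with a bond order of 0.43. Around them I read C2-C6 with a bond order of 1.37, C1-C2 with a bond order of 1.41 and S8-O4 with a bond order of 1.14.

Now the atoms of the ring, each at two points. Sulfur comes as S8 with a charge of 1.05 e at the reactant end of the path and S8 with a charge of 0.70 e at the transition state. Oxygen comes as O4 with a charge of -0.88 e at the reactant end of the path and O4 with a charge of -0.68 e at the transition state. The terminal carbon comes as C1 with a charge of -0.24 e at the reactant end of the path and C1 with a charge of -0.14 e at the transition state. The methylene carbon on sulfur comes as C6 with a charge of -0.38 e at the reactant end of the path and C6 with a charge of -0.26 e at the transition state.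

One question remains. How far have the two bonds come? C1-O4 has covered 41% of the way to its product bond order, and C6-S8 has covered 49% of the way to its product bond order. The two forming and breaking bonds have made 45% of their change in bond order on average. The blind forecast that the transition state would be central holds: this is a central transition state.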